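Seeing `C=[C:6](C)[O:5]/[C:8](C)=[CH:9]/N>>C=[C:6](C)[C@H:9](N)[C:8](C)=[O:5]`, the forecaster reasoned that C6 would migrate from oxygen to carbon in one shift. As drawn, C6 carries a methyl group and a methylene end and is bound to O5, which links it to C8. C8 bears a methyl group and is double-bonded to C9, and C9 carries the amino group. In the product C6 is bound to C9, which is now a stereocentre, and O5 is the ketone oxygen on C8. C6-C9 forms and C6-O5 breaks, while C8-O5 rises to a double bond and C8-C9 drops to a single bond.

The forecaster pictured C6, O5, C8 and C9 in a single cyclic array, a tight ring of four atoms. It judged a concerted suprafacial shift through such a ring to be electronically disfavoured, and it reasoned that this forbidden character would make the barrier costly. The amino group was mistakenly thought to make C9 nucleophilic and to push it toward C6; its π donation in fact enriches the far carbon, C8. The forecaster expected O5 to pull electrons away from C8, and it pictured a polarized transition state. It argued that this supposed push would lower the barrier relative to an unsubstituted case. The forecaster reasoned that no surrounding medium would stabilise the separated charge, and it concluded that the relief would stay partial. The four-centre ring should force both partial bonds to be long at once. The forecaster expected C6-O5 to be appreciably stretched and C6-C9 to be still long. Both bond changes should be comparably developed, and the forecaster concluded that the transition state would be central.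

In the calculation, the path has a single stage, and the saddle point carries a single imaginary frequency of 1012i cm-1. C6-O5 makes up 72% of the stretching of the two forming and breaking bonds in the imaginary mode, and C6-C9 makes up 28% of the stretching of the two forming and breaking bonds in the imaginary mode. The oxygen-bound carbon starts with a C6-O5 distance of 1.38 Å at the reactant end of the path. Next comes a C6-O5 distance of 1.82 Å at the transition state; the forecast of 1.90 Å for C6-O5 was 0.08 Å too long, which counts as a hit. On the new bond, the product has a C6-C9 distance of 1.52 Å at the product end of the path. The saddle structure has a C6-C9 distance of 2.15 Å at the transition state; the forecast of 2.10 Å for C6-C9 was 0.05 Å too short, which counts as a hit.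

The next question is the height of the climb. Unless something else is named, an energy here is an electronic energy at ωB97M-V/def2-TZVP on geometries from B3LYP-D3(BJ)/def2-SVP in the gas phase, and a barrier is counted from the minimum at the reactant end of the path. The calculation arrives at a barrier of 69.1 kcal/mol in electronic energy above the minimum at the reactant end of the path at ωB97M-V/def2-TZVP//B3LYP-D3(BJ)/def2-SVP in the gas phase; the blind forecast of 40.0 kcal/mol for the barrier in electronic energy above the minimum at the reactant end of the path at ωB97M-V/def2-TZVP//B3LYP-D3(BJ)/def2-SVP in the gas phase was 29.1 kcal/mol too low.

That leaves the electronic look of the saddle structure. The charges are IAO charges and the bond orders are of Wiberg's kind, in the IAO basis, at B3LYP-D3(BJ)/def2-SVP. For C9, the calculation sets a charge of -0.10 e on C9 at the reactant end of the path beside a charge of -0.16 e on C9 at the transition state. For O5, the pair is a charge of -0.33 e on O5 at the reactant end of the path and a charge of -0.39 e on O5 at the transition state. For C6, it is a charge of 0.22 e on C6 at the reactant end of the path and a charge of 0.18 e on C6 at the transition state. The two bonds to C6 show C6-C9 with a bond order of 0.36 and C6-O5 with a bond order of 0.51. The two bonds to C8 show C8-O5 with a bond order of 1.40 and C8-C9 with a bond order of 1.30. As for progress, C6-C9 has made 36% of its change in bond order, and C6-O5 has made 50% of its change in bond order. On average the two forming and breaking bonds stand at 43% of their change in bond order. The blind forecast that the transition state would be central holds: this is a central transition state.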